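The step as drawn is `O=C1CC/[N+:3](=[CH:8]/C2CC2)[N-:9]1.C[N:4]=[CH2:1]>>C[N:4]1[C@@H:8](C2CC2)[N:3]2CCC(=O)[N:9]2[CH2:1]1`. C8 is a carbon that carries a cyclopropyl group and one hydrogen, and it is double-bonded to the cationic N3. N9 is the anionic nitrogen, bonded to N3 on one side and to a carbonyl carbon on the other. That anionic nitrogen sits in a five-membered ring that also holds the carbonyl carbon, two methylene groups and the cationic nitrogen. In the other molecule, N4 bears a methyl group and C1 is a methylene end. Partner A is `O=C1CC/[N+:3](=[CH:8]/C2CC2)[N-:9]1`, which bears N3, C8 and N9, and partner B is `[CH2:1]=[N:4]C`, which bears C1 and N4.

The step drawn here, read from left to right, is a 1,3-dipolar cycloaddition of an azomethine imine to an imine.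

Which bonds have to change? C8-N4 forms and N9-C1 forms, and the new ring runs through N3, C8, N4, C1 and N9. C8-N3 drops to a single bond, and N4-C1 drops to a single bond as well.

Do these changes come in one movement, or does an intermediate lie between the two sides? Along the path the bonds change in one stage.

What does the saddle point look like? The optimised structure has 1.93 Å for C8-N4 and 2.25 Å for N9-C1 at the transition state, along with a single imaginary frequency of 434i cm-1. Its shape is endo.

Throughout, by bond order is meant the Wiberg bond order in the IAO basis, by charge the IAO charge, at B3LYP-D3(BJ)/def2-SVP. How far has each bond travelled at that point? The calculation has a bond order of 0.45 for C8-N4 at the transition state and a bond order of 0.29 for N9-C1. The two bonds drawn double stand at a bond order of 1.31 for C8-N3 and a bond order of 1.58 for N4-C1.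

Where on the path does this structure lie? The two forming bonds have made 37% of their change in bond order on average, and the transition state is early.

Which new bond comes on sooner? Along the path N9-C1 lags behind C8-N4. The motion across the saddle point carries the same imprint: of the stretching of the two forming bonds in the imaginary mode, C8-N4 makes up 87%.

Which partner gives electrons? Partner B has given up 0.04 e of charge at the transition state, and partner A has taken up 0.04 e of charge at the transition state. Do the frontier orbitals single out one direction of flow? For the two possible pairings, the gap from the HOMO of partner A to the LUMO of partner B at B3LYP-D3(BJ)/def2-SVP, 5.4 eV, and the gap from the HOMO of partner B to the LUMO of partner A at B3LYP-D3(BJ)/def2-SVP, 5.5 eV, are about the same.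

Now the energies. Here, unless the sentence names something else, read every energy as electronic energy at ωB97X-D/def2-SVP on geometries from B3LYP-D3(BJ)/def2-SVP in the gas phase and every barrier as measured from the separated molecules. How high is the climb to the saddle point? The calculation gives a 7.1 kcal/mol barrier in electronic energy above the separated molecules at ωB97X-D/def2-SVP//B3LYP-D3(BJ)/def2-SVP in the gas phase.

What does it cost to bend each partner into shape? Here the electronic distortion energy of partner A at B3LYP-D3(BJ)/def2-SVP in the gas phase, 19.9 kcal/mol, is larger than that of partner B, 4.1 kcal/mol. Once the attraction between the bent partners enters, the 19.9 kcal/mol of electronic energy to distort partner A, the 4.1 kcal/mol of electronic energy to distort partner B and the electronic interaction energy of -17.3 kcal/mol between them add up to the barrier of 6.7 kcal/mol in electronic energy above the separated molecules at B3LYP-D3(BJ)/def2-SVP in the gas phase.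

Where does the step end, with both new bonds in place and the new ring closed? The path finishes with a reaction energy that comes to -39.8 kcal/mol in electronic energy between the separate, relaxed molecules of the two sides at ωB97X-D/def2-SVP//B3LYP-D3(BJ)/def2-SVP in the gas phase.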